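`CC[C:5](=O)[O:1]/[C:9](C)=[N:2]/c1ccco1>>CC[C:5](=O)[N:2](c1ccco1)[C:9](C)=[O:1]`

`CC[C:5](=O)[O:1]/[C:9](C)=[N:2]/C(F)(F)F>>CC[C:5](=O)[N:2](C(F)(F)F)[C:9](C)=[O:1]`

The two reactions shown share their class: either one, taken from left to right as drawn, is a Mumm rearrangement.

The 2-furyl member and the trifluoromethyl member have the same four labelled atoms, O1, N2, C5 and C9, and one molecule stands on each side of either arrow. On the left-hand side, C5 is the carbonyl carbon of a propanoyl group and is single-bonded to O1. O1 links C5 to C9, a carbon that carries a methyl group and is double-bonded to N2. On the right-hand side, N2 is bonded to three carbons: C5 of the propanoyl group, C9 of an acetyl group and the attached carbon of its substituent; O1 is the carbonyl oxygen of that acetyl group. The right-hand side has the new bond N2-C5, which the left-hand side lacks, and O1-C5 is lost. C9-O1 rises to a double bond, and C9-N2 drops to a single bond. The one group that is changed is the substituent on N2: a 2-furyl ring, bonded through a ring carbon, in the 2-furyl member, and a trifluoromethyl group, bonded through its carbon, in the trifluoromethyl member. On each side of both reactions, this group stands directly on N2, an atom whose bonds change.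

The level B3LYP-D3(BJ)/def2-SVP and electronic energy are common to the four reaction energies; which member has the lower, that is the more negative, reaction energy is said only for differences above 1.0 kcal/mol; both reaction energies are defined alike: the difference between the reactant and the product, each at its lowest located minimum, with the left-hand side subtracted; the same structures, those optimised in the gas phase, are used in both media. In the gas phase the 2-furyl member shows a reaction energy of -12.2 kcal/mol, the trifluoromethyl member one of -6.3 kcal/mol: a difference of 5.9 kcal/mol, and the 2-furyl member lies lower. Taken in a conductor-like polarizable continuum model of toluene, the reaction energy is -12.6 kcal/mol in the 2-furyl member's case and -6.2 kcal/mol in the trifluoromethyl member's; the difference comes to 6.4 kcal/mol, and the lower value belongs to the 2-furyl member. The difference, the trifluoromethyl member's reaction energy less the 2-furyl member's, is itself a reaction energy: that of a formal exchange, the trifluoromethyl member's reaction run forwards and the 2-furyl member's run backwards. The 2-furyl member's reaction energy shifts by -0.4 kcal/mol between the gas phase and the conductor-like model of toluene; the trifluoromethyl member's shifts by +0.1 kcal/mol; with its sign, the difference is +5.9 kcal/mol before and +6.4 kcal/mol after the change, 0.5 kcal/mol apart. For 141 counted pairs from 117 reactions of the class, a reaction energy shifts by 0.5 kcal/mol in the median, a difference by 0.3 kcal/mol (sizes only); eight in ten differences change by 0.6 kcal/mol at most; ranking is possible in the gas phase for 100 pairs: in the conductor-like model of toluene the ranking comes out the same in 97, opposite in none, too close to call in 3; the pairs counted for the class include this pair. If a further pair from the class is to be judged, the difference in the gas phase serves as the estimate in the conductor-like model of toluene, to within 0.6 kcal/mol eight times out of ten; the ranking is kept in 97 of 100 ranked pairs; one reaction energy alone shifts by 0.5 kcal/mol in the median, more than the 0.3 kcal/mol of a difference but short of double; whether the continuum model is right in itself, these counts do not say. This pair: a change of 0.5 kcal/mol in the difference, within the 0.6 kcal/mol that covers eight pairs in ten; and the 2-furyl member keeps the lower reaction energy from the gas phase to the conductor-like model of toluene.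

How often such an estimate holds was counted on some computed cases of the class; for further cases it may hold less often.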